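`[H]/[N:2]=[CH:6]/C[C:3](C)([C:5]#C)[OH:7]`

Student: What correction lies between the two barrier values of this step, and what margin do I keep on a further step of its kind?

Tutor: Look at the ring of six reacting atoms at the saddle point, N2, C6, C5, C3, O7 and H7, in this reaction: `[H]/[N:2]=[CH:6]/C[C:3](C)([C:5]#C)[OH:7]>>C#[C:5][CH:6](C[C:3](C)=[O:7])[NH2:2]`. Sorted by what happens to the bonds, this step stands with steps that start from one molecule, from a public data set, recomputed at one level, in which likewise a carbon-carbon bond forms, a hydrogen-nitrogen bond forms, a carbon-carbon bond breaks, a hydrogen-oxygen bond breaks, a carbon-oxygen single bond becomes a double bond and a carbon-nitrogen double bond becomes a single bond. Of a structure only the changing bonds, and which of them have an atom in common, decide on membership; 10 non-hydrogen atoms is the largest member's size.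

The reactant is an open chain with a functional group at each end of one methylene carbon. On one side of that carbon stands an imine: C6 bears one hydrogen and is double-bonded to N2, and N2 bears a hydrogen of its own. On the other side stands a tertiary alcohol carbon, C3, which bears a methyl group, the hydroxyl oxygen O7 and an ethynyl group attached through its carbon C5. O7 bears H7. C3-C5 breaks and C6-C5 forms. O7-H7 breaks and N2-H7 forms. C3-O7 rises to a double bond and C6-N2 drops to a single bond. The product is again an open chain, now with a ketone and a primary amine: C3 is the carbonyl carbon and still bears its methyl group, while C6 bears the ethynyl group, the amino nitrogen N2 and its hydrogen.

In this class one molecule passes through the saddle point; its barriers here are measured from the minimum at the reactant end of the path, at B3LYP-D3(BJ)/def2-SVP, on that level's own geometries and harmonic frequencies, the gas ideal at 1 atm, 298.15 K. To reach a free energy of activation the electronic barrier is corrected for zero-point energy, for thermal enthalpy and, through minus the temperature times its change, for entropy. For this step the calculation gives 47.6 kcal/mol in electronic energy and 45.5 kcal/mol in free energy: its correction is -2.1 kcal/mol. Counted over 30 of the class's steps, the correction has a median of -2.8 kcal/mol; the middle four fifths reach from -4.2 kcal/mol to -1.8 kcal/mol; the step told here lies inside that range. The rule to carry over: electronic barrier less 2.8 kcal/mol gives the barrier in free energy, within 1.4 kcal/mol for at least four in five counted steps. Here: 44.8 kcal/mol with the median correction, 45.5 kcal/mol by the calculation: 0.7 kcal/mol apart, inside the margin.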